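Start with the groups on the reacting atoms, as you can read them in `N#CC[N:8]=[N+:2]=[N-:3].CO/[CH:7]=[CH:9]/C>>CO[C@H:7]1[N:3]=[N:2][N:8](CC#N)[C@@H:9]1C`. As drawn, from left to right, this step is a 1,3-dipolar cycloaddition of an azide to an alkene.

What is the azide here? It is `N#CC[N:8]=[N+:2]=[N-:3]`, a chain of three nitrogens: N8, N2 and N3. N8 is the end that carries a substituent, a methylene group, and that methylene bears a cyano group. N2, in the middle of the chain, has a formal plus charge. N3, at the far end, has a formal minus charge and carries no substituent at all.

And the alkene? It is `C/[CH:9]=[CH:7]/OC`, with its double bond between C7 and C9. C7 bears a methoxy group, joined through its oxygen, and one hydrogen. C9 bears a methyl group and one hydrogen. The methoxy and methyl groups are drawn trans across C7-C9.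

Which atoms have to meet? Each end of the azide chain takes one carbon of the alkene. N8 binds C9, the carbon with the methyl group, so N8-C9 forms. N3 binds C7, the carbon with the methoxy group, so N3-C7 forms. The drawn double bond N8-N2 drops to a single bond, and C7-C9 drops to a single bond as well.

What do you find in the product, `CO[C@H:7]1[N:3]=[N:2][N:8](CC#N)[C@@H:9]1C`? It has a new ring of five atoms: C7, N3, N2, N8 and C9. The formal charges are gone. N8 now bears the methylene with its cyano group, and C7 and C9 keep their methoxy and methyl groups as drawn stereocentres.

On geometries from B3LYP-D3(BJ)/def2-SVP throughout: electronic energies in the gas phase, with barriers from the separated molecules. +3.5 kcal/mol: by so much this step's barrier moves from B3LYP-D3(BJ)/def2-SVP, 14.8 kcal/mol, to B3LYP-D3(BJ)/def2-TZVP, 18.3 kcal/mol. For that change the class's median is +4.2 kcal/mol over 443 steps computed alike; eight of ten lie between +3.4 kcal/mol and +5.3 kcal/mol; this step lies inside that span. A next step of this class computed alike: its barrier at B3LYP-D3(BJ)/def2-SVP plus the class's median, give or take 1.1 kcal/mol, is what to expect at B3LYP-D3(BJ)/def2-TZVP: it held in eight of ten or more of these steps. For this step the sum is 19.0 kcal/mol and the barrier at B3LYP-D3(BJ)/def2-TZVP 18.3 kcal/mol: 0.7 kcal/mol apart, within the allowance.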